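I read the step off the drawing: `[N-:3]=[N+:6]=[O:1].COC(=O)O[C:9]1=[CH:8]CCCC1>>COC(=O)O[C@@:9]12CCCC[C@@H:8]1[O:1][N:6]=[N:3]2`. Two bonds have to be made: O1-C8 and N3-C9. No atom leaves. C8-C9 drops to a single bond. O1-N6 drops to a single bond. C9 is the ring carbon that carries the carbonate group, and C8 is its neighbour with one hydrogen. N6 stands between O1 and N3. The step drawn here, read from left to right, is a 1,3-dipolar cycloaddition of nitrous oxide to an alkene. I commit to that reading of the structures and move on.

At the saddle point the reacting atoms form a ring of five atoms: O1, N6, N3, C9 and C8. I take that saddle point and the minima on both sides as optimised at B3LYP-D3(BJ)/def2-SVP in gas phase. These structures stay in place for everything that comes now. Two questions are open. How high is the barrier at each level? And what does each level give for the reaction energy?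

I need an energy now. Unless the sentence names something else, read every energy as electronic energy at B3LYP-D3(BJ)/def2-SVP in the gas phase and every barrier as measured from the separated molecules. I begin with the level of the geometry itself. The step has a barrier that comes to 26.8 kcal/mol above the separated molecules, in electronic energy at B3LYP-D3(BJ)/def2-SVP in the gas phase. Now the two sides of the reaction. They come with a -7.2 kcal/mol reaction energy between the separate, relaxed molecules of the two sides, in electronic energy at B3LYP-D3(BJ)/def2-SVP in the gas phase.

Next I change the basis set and keep everything else in the name of the level. What does B3LYP-D3(BJ)/6-31G(d) say on these structures? The step has a barrier that comes to 25.0 kcal/mol above the separated molecules, in electronic energy at B3LYP-D3(BJ)/6-31G(d)//B3LYP-D3(BJ)/def2-SVP in the gas phase. For the two sides I note a -11.4 kcal/mol reaction energy between the separate, relaxed molecules of the two sides, in electronic energy at B3LYP-D3(BJ)/6-31G(d)//B3LYP-D3(BJ)/def2-SVP in the gas phase. I write the shift down. Going from B3LYP-D3(BJ)/def2-SVP to B3LYP-D3(BJ)/6-31G(d)//B3LYP-D3(BJ)/def2-SVP, in electronic energy in the gas phase, lowers the barrier, counted from the separated molecules, by 1.8 kcal/mol.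

Now I change the functional and the basis set in one move. What does M06-2X/def2-TZVP say on the same structures? The step has a barrier that comes to 35.7 kcal/mol above the separated molecules, in electronic energy at M06-2X/def2-TZVP//B3LYP-D3(BJ)/def2-SVP in the gas phase. The two sides come with a -9.4 kcal/mol reaction energy between the separate, relaxed molecules of the two sides, in electronic energy at M06-2X/def2-TZVP//B3LYP-D3(BJ)/def2-SVP in the gas phase. One shift remains to write down. Going from B3LYP-D3(BJ)/def2-SVP to M06-2X/def2-TZVP//B3LYP-D3(BJ)/def2-SVP, in electronic energy in the gas phase, raises the barrier, counted from the separated molecules, by 8.9 kcal/mol.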